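Here is my structure: `c1ccc(-c2nn(-c3ccccc3)[c:6]([NH:4][C:7](=[O:2])[CH:3]3CCCCC3)[cH:1]2)cc1`. Coordinates and energies were computed with OrbMol v2 (a neural network potential). I begin at the far end, on the outer phenyl ring. I cross its bond into a pyrazole ring. I pass the ring carbon that holds this phenyl, then C1, which carries a single hydrogen, and I arrive at C6. The ring nitrogen beside C6 wears a second phenyl ring. From C6 I step out to N4. N4 holds H4 and C7. C7 holds O2 and C3, and C3 sits in a cyclohexane ring. I stop at C7-N4, the bond between the carbonyl carbon and the amide nitrogen. The motion is a rotation about the carbon-nitrogen bond in an N-aryl amide. On the C7 side I see O2 and the cyclohexane ring. On the N4 side I see H4 and the pyrazole ring with its phenyl groups.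

The drawing gives me no shape, and I have questions. Which atom faces O2 at each end? How far does C7-N4 stretch on the way over? Does N4 stay flat or fold? Does the carbonyl change? What does the pyrazole ring do against the amide? Does the cyclohexane ring keep still? How much energy does the turn cost?

I take the three points in turn. At the start H4 stands on the side of O2, and at the end C6 does. At the start the dihedral angle O2-C7-N4-H4 is about 0°, at the transition state 62°, at the end about 175°. The torsion O2-C7-N4-C6 goes from about 170° at the start to -57° in the transition structure and to about 0° at the end. At the saddle point H4 and C6 straddle the carbonyl plane and lean toward O2. Now the bond itself. At the start C7-N4 is 1.38 Å, at the transition state 1.47 Å, at the end 1.38 Å. I move on to the nitrogen. At the start the total of the bond angles around N4 is 359°, at the transition state about 330°, at the end 360°. I look at the carbonyl next. C7-O2 measures 1.20 Å at the saddle point, against 1.21 Å at the start and 1.21 Å at the end. Then I check the cyclohexane side. C7-C3 goes from 1.51 Å at the start to 1.51 Å at the transition state and to 1.53 Å at the end. C7-C3 turns as well on the way. I finish the shape with the pyrazole ring. The departure from flat about N4-C6 goes from about 65° through about 80° at the transition state to about 65°. The potential stands in for ωB97M-V/def2-TZVPD. Now the energies. Counting starts at the starting minimum, in gas-phase electronic energy. I read a barrier of 14.3 kcal/mol. The path started from a single starting conformer. The second minimum sits 1.6 kcal/mol above the first. I also write down a return barrier of 12.7 kcal/mol. Just one of the two paths over the top was computed.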